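`CCC(=O)[N-:2][N+:3](C)=[CH2:4].FC(F)[C:9]#[CH:5]`

When a difluoromethyl group on C9 gives way to a 3-furyl group, what changes in this ring-forming step: the barrier alone, or also the transition state and the end of the step? The difluoromethyl member is drawn as `CCC(=O)[N-:2][N+:3](C)=[CH2:4].FC(F)[C:9]#[CH:5]>>CCC(=O)[N:2]1[N:3](C)[CH2:4][C:9](C(F)F)=[CH:5]1`, and the 3-furyl member as `CCC(=O)[N-:2][N+:3](C)=[CH2:4].c1cc([C:9]#[CH:5])co1>>CCC(=O)[N:2]1[N:3](C)[CH2:4][C:9](c2ccoc2)=[CH:5]1`. Both start from `CCC(=O)[N-:2][N+:3](C)=[CH2:4]`, and they differ in the group on C9 and in nothing else. That group sits directly on a reacting atom. C9 is one end of the carbon-carbon triple bond, and it takes up the methylene carbon C4 as C4-C9 forms. The other end of that triple bond, C5, is the neighbour of C9 and takes up N2 as N2-C5 forms. In the same step, C4-N3 drops to a single bond and C5-C9 drops to a double bond. The new ring keeps the group on C9, between C4 and C5.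

Three questions are open. How high is the barrier in each member? Does the bond at C9 respond to the exchange, or the bond at its neighbour C5? Does the end of the step shift?

Energies come in here, and here the level is ωB97M-V/def2-TZVP//B3LYP-D3(BJ)/def2-SVP in the gas phase, energies are told in electronic energy and a barrier is measured from the separated molecules, save where something else is named. Going from the difluoromethyl member to the 3-furyl member raises the barrier in electronic energy above the separated molecules at ωB97M-V/def2-TZVP//B3LYP-D3(BJ)/def2-SVP in the gas phase by 5.4 kcal/mol, from 8.9 kcal/mol to 14.3 kcal/mol.

Now the two transition states, where by bond order is meant the Wiberg bond order in the IAO basis, at B3LYP-D3(BJ)/def2-SVP. C4-C9 is the bond that ends on the carbon bearing the group, and it is the one to ask about in each member, with N2-C5 beside it. How far has each come in the difluoromethyl member? The calculation finds that C4-C9 and N2-C5 are about equally far along at the transition state of the difluoromethyl member. The same question goes to the other member, and at the transition state of the 3-furyl member, N2-C5 and C4-C9 are about equally far along. Where does each saddle point stand on its path? Here the transition state is early in both members. Set side by side, the two members are about the same in the mean share of their change in bond order that the two forming bonds have made, the share of its change in bond order that C4-C9 has made, the share of its change in bond order that N2-C5 has made and the synchronicity, all at the transition state.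

What of the end of the step, the rings `CCC(=O)N1C=C(C(F)F)CN1C` and `CCC(=O)N1C=C(c2ccoc2)CN1C`? Computed from the relaxed molecules, the reaction energy in electronic energy between the separate, relaxed molecules of the two sides at ωB97M-V/def2-TZVP//B3LYP-D3(BJ)/def2-SVP in the gas phase for the difluoromethyl member, -70.2 kcal/mol, is lower than that for the 3-furyl member, -64.6 kcal/mol.

One further pair of barriers remains for the reader to set beside the first, and in the calculation the barrier in electronic energy above the separated molecules at B3LYP-D3(BJ)/def2-SVP in the gas phase for the 3-furyl member, 9.6 kcal/mol, is higher than that for the difluoromethyl member, 4.2 kcal/mol.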